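In the diazo compound `CC[C:5](C)=[N+:7]=[N-:6]` the carbon C5 carries an ethyl and a methyl group and is joined to N7, which in turn is joined to the terminal nitrogen N6. In the alkyne `[CH:4]#[C:3]OC` the carbon C3 bears the methoxy group, while C4 bears only a hydrogen. The product `CC[C@@:5]1(C)[CH:4]=[C:3](OC)[N:6]=[N:7]1` is a ring of five atoms. To reach it, C5-C4 forms and N6-C3 forms, and C4-C3 drops to a double bond while C5-N7 drops to a single bond.

The forecaster reasoned that the methoxy group makes the alkyne an electron-rich partner for a dipole that it judged electron-rich as well. The orbital match was therefore expected to be only moderate. The forecaster argued that the two alkyl groups on the diazo carbon and the bending of the alkyne would add further cost, and it concluded that the barrier should lie where unactivated cases of this kind lie. For the reaction energy the forecaster thought that trading the triple bond and the dipole's pi system for two sigma bonds should release a good deal of energy, and it expected the quaternary centre and the ring to temper the gain.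

A convention comes before any energy: what follows is electronic energy at ωB97M-V/def2-TZVP on geometries from B3LYP-D3(BJ)/def2-SVP in the gas phase wherever nothing else is named, with each barrier counted from the separated molecules. For the saddle point, a ring of five reacting atoms, the calculation finds a 13.0 kcal/mol barrier in electronic energy above the separated molecules at ωB97M-V/def2-TZVP//B3LYP-D3(BJ)/def2-SVP in the gas phase. On the height of this climb, the blind forecast of 21.0 kcal/mol for the barrier in electronic energy above the separated molecules at ωB97M-V/def2-TZVP//B3LYP-D3(BJ)/def2-SVP in the gas phase came out 8.0 kcal/mol too high. The two sides of the reaction are separated by a reaction energy in electronic energy between the separate, relaxed molecules of the two sides at ωB97M-V/def2-TZVP//B3LYP-D3(BJ)/def2-SVP in the gas phase that comes to -69.5 kcal/mol. The blind forecast of -42.0 kcal/mol for the reaction energy in electronic energy between the separate, relaxed molecules of the two sides at ωB97M-V/def2-TZVP//B3LYP-D3(BJ)/def2-SVP in the gas phase came out 27.5 kcal/mol too high.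

The same saddle point can also be counted from another starting point. The two partners form a complex, and from there the computed value is a 17.3 kcal/mol barrier in electronic energy above the complex of the two partners at ωB97M-V/def2-TZVP//B3LYP-D3(BJ)/def2-SVP in the gas phase.

The level of theory is the next thing to vary, with the geometries left untouched: with the saddle point and the minima on both sides kept as optimised at B3LYP-D3(BJ)/def2-SVP, the barrier in electronic energy above the separated molecules in the gas phase comes to 9.4 kcal/mol at B3LYP-D3(BJ)/def2-SVP, 14.9 kcal/mol at B3LYP/6-31G(d), 8.5 kcal/mol at B3LYP-D3(BJ)/6-31G(d), 9.2 kcal/mol at PBE0-D3(BJ)/def2-SVP and 13.0 kcal/mol at ωB97M-V/def2-TZVP. Against the level of the geometries, set against B3LYP-D3(BJ)/def2-SVP, B3LYP/6-31G(d)//B3LYP-D3(BJ)/def2-SVP raises the barrier, counted from the separated molecules, by 5.5 kcal/mol, both in electronic energy in the gas phase. In the other two comparisons, set against B3LYP-D3(BJ)/def2-SVP, B3LYP-D3(BJ)/6-31G(d)//B3LYP-D3(BJ)/def2-SVP moves the barrier, counted from the separated molecules, by 1.0 kcal/mol, which counts as about the same, both in electronic energy in the gas phase, and set against B3LYP-D3(BJ)/def2-SVP, PBE0-D3(BJ)/def2-SVP//B3LYP-D3(BJ)/def2-SVP moves the barrier, counted from the separated molecules, by 0.2 kcal/mol, which counts as about the same, both in electronic energy in the gas phase.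

The medium comes at the end. For acetonitrile, going from the gas phase to a conductor-like polarizable continuum model of acetonitrile at B3LYP-D3(BJ)/def2-SVP, in electronic energy, raises the barrier, counted from the separated molecules, by 1.4 kcal/mol, whereas going from the gas phase to the SMD (solvation model based on density) continuum model of acetonitrile at B3LYP-D3(BJ)/def2-SVP, in electronic energy, moves the barrier, counted from the separated molecules, by 0.7 kcal/mol, which counts as about the same. For toluene, going from the gas phase to a conductor-like polarizable continuum model of toluene at B3LYP-D3(BJ)/def2-SVP, in electronic energy, moves the barrier, counted from the separated molecules, by 0.8 kcal/mol, which counts as about the same, and going from the gas phase to the SMD (solvation model based on density) continuum model of toluene at B3LYP-D3(BJ)/def2-SVP, in electronic energy, moves the barrier, counted from the separated molecules, by 0.4 kcal/mol, which counts as about the same.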